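Which bonds change in the step `C=[C:1]([CH:9]=O)/[C:3](N)=[CH:7]\C>>C=[C:1]=[C:3](N)[C@@H:7](C)[CH:9]=O`, between which atoms, and what barrier does the calculation give for it? C9-C7 has to be made and C1-C9 has to be broken. The steps of one class all share one pattern of changing bonds between the same elements; in this step a carbon-carbon bond forms, a carbon-carbon bond breaks, a carbon-carbon single bond becomes a double bond and a carbon-carbon double bond becomes a single bond; the members are steps that start from one molecule, taken from two public data sets and computed anew. Of a structure only the changing bonds, and which of them have an atom in common, decide on membership; 10 non-hydrogen atoms is the largest member's size. The reactant is an open-chain diene: a methylene end is doubly bonded to C1, C1 is singly bonded to C3, and C3 is doubly bonded to C7. C1 bears the formyl group, whose carbon is C9, and C3 bears an amino group. C7 bears a methyl group and one hydrogen. In the reactant C9 and C7 stand three bonds apart, along the path through C1 and C3. Reactant and product are isomers, with one molecule on each side of the arrow. C3-C1 rises to a double bond, and C3-C7 drops to a single bond. At the saddle point the reacting atoms C1, C3, C7 and C9 form a ring of four atoms. The product is an allene, with two adjacent double bonds running from the methylene carbon through C1 to C3, and C7 is a new stereocentre that bears the formyl group beside its methyl group and hydrogen. Measured from the minimum at the reactant end of the path, the two barriers share one level, B3LYP-D3(BJ)/def2-SVP in the gas phase, which also gave geometries and harmonic frequencies; in this class one molecule passes through the saddle point. Vibrations keep half a quantum each even at absolute zero: the zero-point energy; its change on the way to the saddle point goes into the barrier. This step's barrier: 55.6 kcal/mol in electronic energy, 53.9 kcal/mol with zero-point energy; the correction is -1.7 kcal/mol. -2.6 kcal/mol is the median correction over 812 of the class's steps, and -3.5 kcal/mol to -1.4 kcal/mol holds four in five of them; the step told here lies inside that range. To estimate a further step of this class, take 2.6 kcal/mol off its electronic barrier and expect to be within 1.2 kcal/mol, as for at least four in five counted steps. Checked on this step itself: 53.0 kcal/mol from the rule, 53.9 kcal/mol from the calculation, a distance of 0.9 kcal/mol, inside the margin.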